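Trust nothing that is not drawn. Begin at the reactant end of the path, with the two partners as drawn. The reaction as drawn is `Clc1ccc([N:3]=[N+:8]=[N-:7])cc1.CO/[CH:4]=[CH:5]/C=O>>CO[C@H:4]1[N:3](c2ccc(Cl)cc2)[N:8]=[N:7][C@@H:5]1C=O`.

As drawn, from left to right, this step is a 1,3-dipolar cycloaddition of an azide to an alkene.

Go through the azide atom by atom. N3 carries a benzene ring with chlorine at the position opposite N3. N3 is bonded to the central N8, and N8 to the terminal N7. N8 bears a formal positive charge and N7 a formal negative one. N3 and N8 are joined by a double bond, and so are N8 and N7. Now the other partner. C4 carries a methoxy group, C5 carries an aldehyde group, and C4 and C5 are joined by a double bond.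

Which atom meets which can be read off the labels. N3-C4 forms and N7-C5 forms. These two new bonds close a ring of five atoms in the product: N3, N8, N7, C5 and C4. C4-C5 drops to a single bond, and so does N3-N8. N7-N8 is drawn double on both sides. N3 keeps its benzene ring, C4 its methoxy group, C5 its aldehyde group, and the product bears no formal charge on N8 or N7.

A drawing stops at connections; distances and energies have to come from the calculation. The terms for those come now. Here the level is B3LYP-D3(BJ)/def2-SVP in the gas phase, energies are told in electronic energy and a barrier is measured from the complex of the two partners, save where something else is named. The bond orders are of Wiberg's kind, in the IAO basis and the charges are IAO charges.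

How far apart do N3 and C4 stand, and N7 and C5, and what bond order does each pair have? At 2% of the stretch of the path in which the bonds change, the electronic energy at B3LYP-D3(BJ)/def2-SVP in the gas phase is 11.6 kcal/mol above the complex of the two partners, with N3-C4 at 2.44 Å (bond order 0.07), N7-C5 at 2.69 Å (0.04).

Where on that stretch does the transition state lie? 46% of the stretch of the path in which the bonds change lies before the transition state. How high does it stand? The climb comes out as a 21.6 kcal/mol barrier above the complex of the two partners, in electronic energy at B3LYP-D3(BJ)/def2-SVP in the gas phase. Beside it, the calculation gives a 25.5 kcal/mol barrier above the complex of the two partners, in electronic energy at ωB97M-V/def2-TZVP//B3LYP-D3(BJ)/def2-SVP in the gas phase.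

Is this transition state early or late? At the transition state the two forming bonds stand, on average, at 37% of their change in bond order; under 40% counts as early and over 60% as late, so it is early; the per cent of the stretch measures something else, the place on the way. The path has a single stage.

What then of N3-C4 and N7-C5 on the far side of the saddle point? At 73% of the stretch of the path in which the bonds change, the electronic energy at B3LYP-D3(BJ)/def2-SVP in the gas phase is 12.9 kcal/mol above the complex of the two partners, with N3-C4 at 1.80 Å (bond order 0.66), N7-C5 at 1.82 Å (0.72).

From the point at 73% of that stretch the energy has 25.0 kcal/mol yet to fall to the minimum at the product end of the path. The step comes out with a -12.1 kcal/mol reaction energy between the minima at the two ends of the path, in electronic energy at B3LYP-D3(BJ)/def2-SVP in the gas phase.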